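For `CC(C)(C)C[C:5]#[CH:9].C[S:7][OH:8]>>CC(C)(C)C[C:5](=[CH2:9])[S@:7](C)=[O:8]`, the bonds to be made are C9-H8 and C5-S7, and the bond to be broken is O8-H8. As drawn, from left to right, this step is a syn addition of a sulfenic acid to an alkyne over five centres, giving the vinyl sulfoxide. The left side holds two molecules. The first, `[CH:9]#[C:5]CC(C)(C)C`, is a terminal alkyne: C9 is the end carbon and carries one hydrogen, while C5, across the triple bond from it, carries a methylene group bonded to a carbon with three methyl groups. The second, `C[S:7][OH:8]`, is the sulfenic acid, in which S7 bears a methyl group and O8, and O8 bears H8. The right side holds one molecule, the vinyl sulfoxide `[CH2:9]=[C:5](CC(C)(C)C)[S@:7](C)=[O:8]`. H8 passes from O8 to C9, which then carries two hydrogens and is the methylene end of the alkene. C5 carries S7 and the methylene group of the side chain. C9-C5 is a triple bond in the alkyne and a double bond in the product. S7 is bonded to C5, its methyl group and O8, is drawn with a double bond to O8, and is drawn as a stereocentre. One set of geometries, optimised at B3LYP-D3(BJ)/def2-SVP, serves both levels; each reaction energy is taken between the separate, relaxed molecules of the two sides; electronic energies in the gas phase are used throughout. For this step the calculation gives a reaction energy of -25.5 kcal/mol at B3LYP-D3(BJ)/def2-SVP and of -29.5 kcal/mol at ωB97M-V/def2-TZVP; the shift is -4.0 kcal/mol. In this class, with 289 steps counted, the shift has a median of -4.4 kcal/mol, eight of ten from -5.1 kcal/mol to -2.8 kcal/mol; this step, one of those counted, lies inside that span. For a further step in this class, take 4.4 kcal/mol off its reaction energy at B3LYP-D3(BJ)/def2-SVP to estimate the one at ωB97M-V/def2-TZVP; 1.6 kcal/mol is the margin (how far that span reaches from its median); it is the shift's spread that the margin measures: how near either level comes to the true value is another matter. On this step: -25.5 kcal/mol less 4.4 kcal/mol gives -29.9 kcal/mol; at ωB97M-V/def2-TZVP the calculation gives -29.5 kcal/mol, a gap of 0.4 kcal/mol, inside the margin.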